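In `O=[S:4]1(=O)[CH2:6][CH:2]=[CH:3][C:7](c2ccccc2)=[CH:9][CH2:10]1>>O=[S:4]=O.c1ccc(/[C:7](=[CH:3]/[CH:2]=[CH2:6])[CH:9]=[CH2:10])cc1`, the sulfur S4 carries two doubly bonded oxygens and sits between two methylene carbons, C6 and C10. Each methylene carbon is joined on its other side to an alkene carbon: C6 to C2, C10 to C9. A phenyl group stands on C7, which lies two bonds from C10 and three bonds from C6, and the two methylene carbons are not equivalent as drawn. As drawn, from left to right, this step is a cheletropic loss of sulfur dioxide from a 2,7-dihydrothiepine 1,1-dioxide to a hexa-1,3,5-triene whose middle double bond is cis along the chain. The reactant `O=[S:4]1(=O)[CH2:6][CH:2]=[CH:3][C:7](c2ccccc2)=[CH:9][CH2:10]1` is a seven-membered ring of one sulfur and six carbons, with no formal charge on any atom. Its two carbon-carbon double bonds are C2-C3 and C7-C9, linked by the single bond C3-C7, and C2, C3 and C9 each bear one hydrogen. Two bonds break, C6-S4 and C10-S4, and no bond is drawn as forming. S4 ends up bonded to its two oxygens alone, in `O=S=O`. The six ring carbons make up the open chain of `[CH2:6]=[CH:2]/[CH:3]=[C:7](\[CH:9]=[CH2:10])c1ccccc1`. C6-C2 rises to a double bond, as do C3-C7 and C9-C10, and C2-C3 and C7-C9 each drop to a single bond. C6 and C10 are now terminal carbons, each bearing two hydrogens and a double bond to carbon, and C7 bears the phenyl group on the middle double bond. In this class one molecule passes through the saddle point; its barriers here are measured from the reactant at its lowest located minimum, at B3LYP-D3(BJ)/def2-SVP, on that level's own geometries and harmonic frequencies, the gas ideal at 1 atm, 298.15 K. A free energy of activation holds more than the electronic barrier: the changes in zero-point energy and thermal enthalpy, and the entropy change times minus the temperature. -3.8 kcal/mol: that is the correction of this step, whose barrier is 20.0 kcal/mol in electronic energy and 16.2 kcal/mol in free energy. The entropy term alone comes to -1.7 kcal/mol: a single molecule keeps its translation and nearly all its rotation on the way to the saddle point. 109 of this class's steps give a median correction of -4.0 kcal/mol; their middle four fifths span -4.7 kcal/mol to -3.1 kcal/mol; the step told here lies inside that range. With only the electronic barrier of a further step in hand: take off 4.0 kcal/mol, keep 0.9 kcal/mol as margin; at least four of five counted steps lay inside. 20.0 kcal/mol less 4.0 kcal/mol leaves 16.0 kcal/mol; computed: 16.2 kcal/mol; the gap, 0.2 kcal/mol, lies inside the margin. B3LYP-D3(BJ)/def2-SVP puts this step's electronic barrier too low: on the same geometries ωB97M-V/def2-TZVP gives 37.3 kcal/mol.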